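`[CuH:4]<-1<-2(<-[CH:2](COC(=O)Nc3cc4c(nc(s4)NC(=O)C4CCCCC4)cc3)=[CH2:5]2)<-[P:3](C(C)C)(CC[P]1(C(C)C)C(C)C)C(C)C`

The organic partner, an allyl carbamate, sits on Cu4 through its alkene C2-C5, and H4 sits on the same copper: `[CuH:4]<-1<-2(<-[CH:2](COC(=O)Nc3cc4c(nc(s4)NC(=O)C4CCCCC4)cc3)=[CH2:5]2)<-[P:3](C(C)C)(CC[P]1(C(C)C)C(C)C)C(C)C>>[Cu:4]<-1(<-[P:3](CC[P]1(C(C)C)C(C)C)(C(C)C)C(C)C)[C@@H:2](COC(Nc1ccc2c(c1)sc(n2)NC(=O)C1CCCCC1)=O)[CH3:5]`. The carbamate nitrogen carries a fused aromatic ring system that bears a cyclohexane amide. Arrows mark ligand atoms that lend electrons to the metal, and neighbouring carbons with arrows are held side-on as one unit. The change drawn is an insertion of an alkene into a copper-hydrogen bond that leaves copper on the inner carbon. In the starting complex Cu4 carries bis(diisopropylphosphino)ethane. This ligand closes a chelate ring on Cu4 through P3 and its partner phosphorus. As drawn, C5-H4 forms, and Cu4-H4 and Cu4-C5 break.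

Which carbon of the alkene takes the hydrogen? The drawing fixed the direction of addition, the calculation did not find it, and the direction with Cu4 on C5 is not covered here. Does any other group of the molecule react with the hydride? No other reactive group of the molecule was tried. Which spin state applies? The complex was treated as a singlet at all three points. A neural network potential named OrbMol v2 produced both geometries and energies; OrbMol v2 aims to copy ωB97M-V/def2-TZVPD, and a small network taught at that level on similar steps corrected geometries and energies alike.

The moving hydrogen H4 travels from Cu4 to C5 along the edge of the copper-alkene unit. In the starting form Cu4-H4 is 1.59 Å, at the top of the barrier 1.61 Å, and C5-H4 measures 1.69 Å at the top of the barrier. Cu4-C5 is 2.12 Å in the starting form and 2.08 Å at the top of the barrier, and in the starting form C2-C5 is 1.37 Å, at the top of the barrier 1.42 Å. Cu4-P3 is 2.29 Å at the top of the barrier. In the final form C5 is a methyl group bonded to C2, and both phosphorus atoms of the ligand remain on Cu4. No bond lengths are quoted for the end, as too few were checked. Values are gas-phase electronic energy, measured from the starting minimum. This step has a 7.8 kcal/mol barrier. The barrier belongs to one initial conformer. The end lies 16.5 kcal/mol below the start, and the final form holds a return barrier of 24.3 kcal/mol. Electronic energies include no zero-point energy, while a hydrogen moves in this step.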